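In the diene `CC[C:4]1=[CH:3][CH:7]=[CH:6]C1`, a five-membered ring holds two conjugated double bonds and one saturated methylene carbon. One end of the conjugated unit, C4, bears an ethyl group; the other end, C6, bears only a hydrogen, and both ends are joined to the ring methylene. The inner positions are C3, next to C4, and C7, next to C6. The second molecule, `[CH2:5]=[C:1](C#N)C#N`, has a single carbon-carbon double bond, C5-C1. Its carbon C1 carries two cyano groups, while C5 is an unsubstituted methylene end. With labels on the reacting atoms the step is `CC[C:4]1=[CH:3][CH:7]=[CH:6]C1.N#C[C:1](C#N)=[CH2:5]>>CC[C@:4]12C[C@H:6]([CH:7]=[CH:3]1)[C:1](C#N)(C#N)[CH2:5]2`. Two new bonds appear in it. C4-C5 forms between the ethyl-bearing carbon and the methylene end, and C6-C1 forms between the hydrogen-bearing diene terminus and the dicyano carbon. Within the diene, C4-C3 drops to a single bond and C7-C6 drops to a single bond, whereas C3-C7 rises to a double bond. In the alkene, C5-C1 drops to a single bond. The product `CC[C@@:4]12[CH:3]=[CH:7][C@@H:6](C1)[C:1](C#N)(C#N)[CH2:5]2` is therefore bicyclic, with the former ring methylene as a one-carbon bridge between C4 and C6. At the saddle point the reacting atoms form a ring of six atoms.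

The saddle point and the minima on both sides were optimised at B3LYP-D3(BJ)/def2-SVP, and every other level enters as a single point on those geometries. How high is the barrier at the level of the geometries, and how far does the number differ at the other two levels? The convention comes first: barriers are counted from the separated molecules; unless something else is named they are given in electronic energy, in the gas phase, at B3LYP-D3(BJ)/def2-SVP. For the level of the optimisation the calculation finds a barrier in electronic energy above the separated molecules at B3LYP-D3(BJ)/def2-SVP in the gas phase that comes to 1.5 kcal/mol. The accompanying energy balance is a reaction energy of -27.2 kcal/mol in electronic energy between the separate, relaxed molecules of the two sides at B3LYP-D3(BJ)/def2-SVP in the gas phase. What does the next level give for the same step? Here the single points yield a barrier in electronic energy above the separated molecules at M06-2X/6-311+G(d,p)//B3LYP-D3(BJ)/def2-SVP in the gas phase that comes to 4.1 kcal/mol. As for the shift, set against B3LYP-D3(BJ)/def2-SVP, M06-2X/6-311+G(d,p)//B3LYP-D3(BJ)/def2-SVP raises the barrier, counted from the separated molecules, by 2.6 kcal/mol, both in electronic energy in the gas phase. Across the step this level has a reaction energy of -31.7 kcal/mol in electronic energy between the separate, relaxed molecules of the two sides at M06-2X/6-311+G(d,p)//B3LYP-D3(BJ)/def2-SVP in the gas phase. The remaining level, with its own basis set, comes out with a barrier in electronic energy above the separated molecules at ωB97M-V/def2-TZVP//B3LYP-D3(BJ)/def2-SVP in the gas phase that comes to 6.7 kcal/mol. Its balance between the two sides is a reaction energy of -32.3 kcal/mol in electronic energy between the separate, relaxed molecules of the two sides at ωB97M-V/def2-TZVP//B3LYP-D3(BJ)/def2-SVP in the gas phase. Set against B3LYP-D3(BJ)/def2-SVP, ωB97M-V/def2-TZVP//B3LYP-D3(BJ)/def2-SVP raises the barrier, counted from the separated molecules, by 5.2 kcal/mol, both in electronic energy in the gas phase.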